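The forecaster thought of a cycloaddition as soon as it saw the two structures. It pictured the ring compound as the four-carbon component and the double bond of the nitrile as the two-carbon one. Drawn out, the reaction is `o1[cH:7][cH:2][cH:1][cH:5]1.C/[CH:9]=[CH:3]/C#N>>C[C@@H:9]1[C@H:7]2O[C@H:5]([CH:1]=[CH:2]2)[C@H:3]1C#N`. To fix the names, partner A is `[cH:1]1[cH:2][cH:7]o[cH:5]1`, which bears C1, C2, C5 and C7, and partner B is `C/[CH:9]=[CH:3]/C#N`, which bears C3 and C9. C7 and C5 are the two ring carbons next to the oxygen. C9 carries the methyl group and C3 carries the cyano group. On the drawn structures C7-C9 forms and C5-C3 forms, and the oxygen ends up as a bridge across the new six-membered carbon ring of `C[C@H]1[C@H](C#N)[C@H]2C=C[C@@H]1O2`.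

The forecaster reasoned that the ring compound would be a reluctant reaction partner, since it would have to give up the stabilisation of its delocalised electrons on the way to the saddle point. It thought the alkene only weakly activated, because one cyano group should pull electron density out of the double bond while the methyl group should push some of it back. The forecaster expected both features to make the climb harder, and it expected a further cost in free energy from bringing two molecules into one.

On the geometry, the forecaster argued that the cyano group should polarise the alkene so that C9 would carry the bigger frontier orbital coefficient. The bond at C9 was therefore expected to be the shorter of the two new bonds at the saddle point, and the bond at C3 was expected to be the longer one. The forecaster thought the methyl group on C9 would work against this, so that the difference between the two lengths should stay moderate. With two weakly matched reactants, the saddle point should lie neither near the start nor near the end of the path.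

Now to the computed exo saddle point, in which the reacting atoms form a ring of six. The optimised structure has C7-C9 measuring 1.96 Å at the transition state. On that bond, the forecast of 2.17 Å for C7-C9 is 0.21 Å longer than the calculated value. The other new bond comes out as C5-C3 measuring 2.29 Å. The forecast of 2.28 Å for C5-C3 is 0.01 Å shorter than the calculated value and counts as a hit.

Lengths alone do not tell how much bonding is there. For what comes next, the bond orders are of Wiberg's kind, in the IAO basis and the charges are IAO charges, at B3LYP-D3(BJ)/def2-SVP. In those terms, C7-C9 stands at 56% of its change in bond order at the transition state, and C5-C3 stands at 37% of its change in bond order. Across the pair, the two forming bonds have made 47% of their change in bond order on average. As for where the saddle point lies on the path, the blind forecast that the transition state would be central holds: this is a central transition state.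

The charge on the two fragments was also followed: partner A has given up 0.17 e of charge at the transition state.

What remains is the height of the climb. For the energies, the level is ωB97M-V/def2-TZVP//B3LYP-D3(BJ)/def2-SVP in the gas phase and the energies are given in free energy (harmonic, 1 M), unless something else is named; a barrier is counted from the separated molecules. The calculation arrives at a barrier in free energy (harmonic, 1 M) above the separated molecules at ωB97M-V/def2-TZVP//B3LYP-D3(BJ)/def2-SVP in the gas phase that comes to 34.3 kcal/mol. Set against that number, the blind forecast of 35.0 kcal/mol for the barrier in free energy (harmonic, 1 M) above the separated molecules at ωB97M-V/def2-TZVP//B3LYP-D3(BJ)/def2-SVP in the gas phase lies 0.7 kcal/mol over the calculated value and counts as a hit.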